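`COC(=O)C[N+:1](=[CH2:6])[O-:9].FC(F)(F)[C:7]#[CH:5]>>COC(=O)C[N:1]1[CH2:6][CH:5]=[C:7](C(F)(F)F)[O:9]1`

`CC[N+:1](=[CH2:6])[O-:9].FC(F)(F)[C:7]#[CH:5]>>CC[N:1]1[CH2:6][CH:5]=[C:7](C(F)(F)F)[O:9]1`

One class holds both reactions shown: taken from left to right as drawn, either one is a 1,3-dipolar cycloaddition of a nitrone to an alkyne.

Same in both, the (methoxycarbonyl)methyl member and the ethyl member: the left-hand side holds the alkyne, with a trifluoromethyl group on C7 and a hydrogen on C5, and a nitrone in which N1 has a double bond to the methylene carbon C6 and a single bond to O9. Formal charges there: plus on N1, minus on O9. The right-hand side is one molecule with a five-membered ring running N1, C6, C5, C7, O9. New on the right are two bonds, C6-C5 and O9-C7, and these close the ring. C6-N1 drops to a single bond. C5-C7 is drawn triple on the left and double on the right. The formal charges on N1 and O9 are gone. No pair of atoms bonded on the left stands unbonded on the right.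

The one change between the members is the group on N1, and it stands there on both sides, directly on an atom whose bonds change. In the (methoxycarbonyl)methyl member it is a methylene carrying a methyl ester; in the ethyl member, a methylene carrying a methyl. That methylene carbon is bonded to N1, and the ester's carbonyl carbon, or the ethyl group's methyl carbon, stands two bonds from N1.

In the solvent model no structure is relaxed again: reactants and products stand as optimised in the gas phase; reaction energies are ranked with their signs, the more negative being the lower, and not ranked at 1.0 kcal/mol or less apart; neither the kind of energy nor the level changes: each number is an electronic reaction energy at B3LYP-D3(BJ)/def2-SVP; right-hand side less left-hand side, taken between the separate, relaxed molecules of the two sides: that is either member's reaction energy.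

In the gas phase the (methoxycarbonyl)methyl member shows a reaction energy of -58.5 kcal/mol, the ethyl member one of -54.2 kcal/mol: the (methoxycarbonyl)methyl member is lower in reaction energy by 4.3 kcal/mol.

The reaction energies in a conductor-like polarizable continuum model of toluene are -55.5 kcal/mol (the (methoxycarbonyl)methyl member) and -51.7 kcal/mol (the ethyl member); the difference comes to 3.8 kcal/mol, and the lower value belongs to the (methoxycarbonyl)methyl member.

Subtracting the (methoxycarbonyl)methyl member's reaction energy from the ethyl member's gives the energy of a formal exchange: the ethyl member's reaction forwards, the (methoxycarbonyl)methyl member's backwards.

The (methoxycarbonyl)methyl member's reaction energy shifts by +3.0 kcal/mol between the gas phase and the conductor-like model of toluene; the ethyl member's shifts by +2.5 kcal/mol: the difference goes from +4.3 kcal/mol to +3.8 kcal/mol, a change of 0.5 kcal/mol.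

From 307 reactions of this class 301 pairs were formed and counted: this change of medium shifts a reaction energy by 2.9 kcal/mol and the difference within a pair by 0.2 kcal/mol, median sizes; in eight pairs out of ten the difference changes by at most 0.5 kcal/mol; ranking is possible in the gas phase for 193 pairs: in the conductor-like model of toluene the ranking comes out the same in 183, opposite in none, too close to call in 10; that count includes this pair.

Looking ahead to the next pair of this class, estimate the difference in the conductor-like model of toluene by the one in the gas phase; eight times out of ten the two lie within 0.5 kcal/mol; in 183 of the 193 ranked pairs the lower member stays the same; single reaction energies are shifted at least twice as much, 2.9 kcal/mol against 0.2 kcal/mol in the median; what is measured is the change of medium, not the error of the continuum model.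

The rule, applied to this pair, misses by 0.5 kcal/mol, within the 0.5 kcal/mol allowed; and the (methoxycarbonyl)methyl member keeps the lower reaction energy from the gas phase to the conductor-like model of toluene.

How often such an estimate holds was counted on some computed cases of the class; for further cases it may hold less often.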